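`O=[C:7]1[C@H:2]2[CH:8]=[C:9](F)[C@@H:1]([O:3]1)[C:4](c1cccs1)=[CH:5]2`

A lactone bridge links C1 and C2 of a six-membered carbocycle: O3 sits on C1, and the carbonyl carbon C7 sits on C2. C1 carries a hydrogen and stands between C9, which bears fluorine, and C4, which bears a thiophene ring. C2 carries a hydrogen and stands between C8 and C5. C8-C9 and C4-C5 are drawn as double bonds.

The step as drawn runs `O=[C:7]1[C@H:2]2[CH:8]=[C:9](F)[C@@H:1]([O:3]1)[C:4](c1cccs1)=[CH:5]2>>O=[C:7]=[O:3].F[c:9]1[cH:8][cH:2][cH:5][c:4](-c2cccs2)[cH:1]1`.

As drawn, from left to right, this step is a retro-Diels-Alder loss of carbon dioxide from the bicyclic adduct of a 2-pyrone and an alkyne.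

C2-C7 and C1-O3 break, so the bridge leaves as carbon dioxide. The six ring carbons remain as a benzene ring, with the fluorine on C9 and the thiophene ring on C4.

The forecaster reasoned that the new benzene ring and free carbon dioxide should provide the driving force. The forecaster pictured a saddle point at which stabilisation from both products would already be developing. It reasoned that the barrier should therefore sit beneath that of an unsubstituted carbocyclic analogue. It thought that the thienyl group and the fluorine should both help to stabilise the delocalized transition state.

Barriers are counted from the reactant at its lowest located minimum; unless something else is named they are given in electronic energy, in the gas phase, at ωB97M-V/def2-TZVP//B3LYP-D3(BJ)/def2-SVP. For this saddle point the calculation finds a barrier of 21.3 kcal/mol in electronic energy above the reactant at its lowest located minimum at ωB97M-V/def2-TZVP//B3LYP-D3(BJ)/def2-SVP in the gas phase. The blind forecast of 27.0 kcal/mol for the barrier in electronic energy above the reactant at its lowest located minimum at ωB97M-V/def2-TZVP//B3LYP-D3(BJ)/def2-SVP in the gas phase was 5.7 kcal/mol too high.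

The path also offers a starting point of its own, with a barrier of 21.3 kcal/mol in electronic energy above the minimum at the reactant end of the path at ωB97M-V/def2-TZVP//B3LYP-D3(BJ)/def2-SVP in the gas phase.

The next variable is the level of theory. On the geometries optimised at B3LYP-D3(BJ)/def2-SVP, the saddle point's and those of the minima on both sides, the barrier in electronic energy above the reactant at its lowest located minimum in the gas phase comes to 16.9 kcal/mol at B3LYP-D3(BJ)/def2-SVP, 16.0 kcal/mol at B3LYP-D3(BJ)/6-31G(d), 22.2 kcal/mol at ωB97X-D/def2-SVP and 21.3 kcal/mol at ωB97M-V/def2-TZVP. In the first comparison, set against B3LYP-D3(BJ)/def2-SVP, B3LYP-D3(BJ)/6-31G(d)//B3LYP-D3(BJ)/def2-SVP moves the barrier, counted from the reactant at its lowest located minimum, by 0.9 kcal/mol, which counts as about the same, both in electronic energy in the gas phase. In the second comparison, set against B3LYP-D3(BJ)/def2-SVP, ωB97X-D/def2-SVP//B3LYP-D3(BJ)/def2-SVP raises the barrier, counted from the reactant at its lowest located minimum, by 5.3 kcal/mol, both in electronic energy in the gas phase.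

Solvent models come last. Going from the gas phase to a conductor-like polarizable continuum model of acetonitrile at B3LYP-D3(BJ)/def2-SVP, in electronic energy, lowers the barrier, counted from the reactant at its lowest located minimum, by 1.1 kcal/mol. With the second model of that solvent, going from the gas phase to the SMD (solvation model based on density) continuum model of acetonitrile at B3LYP-D3(BJ)/def2-SVP, in electronic energy, moves the barrier, counted from the reactant at its lowest located minimum, by 0.9 kcal/mol, which counts as about the same. For the other solvent of the set, going from the gas phase to a conductor-like polarizable continuum model of toluene at B3LYP-D3(BJ)/def2-SVP, in electronic energy, moves the barrier, counted from the reactant at its lowest located minimum, by 0.6 kcal/mol, which counts as about the same. With its second model, going from the gas phase to the SMD (solvation model based on density) continuum model of toluene at B3LYP-D3(BJ)/def2-SVP, in electronic energy, moves the barrier, counted from the reactant at its lowest located minimum, by 0.5 kcal/mol, which counts as about the same.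

Now the destination of the step. The path closes with a reaction energy in electronic energy between the minima at the two ends of the path at ωB97M-V/def2-TZVP//B3LYP-D3(BJ)/def2-SVP in the gas phase that comes to -50.2 kcal/mol. The geometry's own level has a reaction energy in electronic energy between the minima at the two ends of the path at B3LYP-D3(BJ)/def2-SVP in the gas phase that comes to -54.9 kcal/mol. The two sides yield a reaction energy in electronic energy between the separate, relaxed molecules of the two sides at ωB97M-V/def2-TZVP//B3LYP-D3(BJ)/def2-SVP in the gas phase that comes to -46.5 kcal/mol. The blind forecast of -55.0 kcal/mol for the reaction energy in electronic energy between the separate, relaxed molecules of the two sides at ωB97M-V/def2-TZVP//B3LYP-D3(BJ)/def2-SVP in the gas phase was 8.5 kcal/mol too low.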